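What does "the barrier" of this step mean, when one saddle point can be quoted with several different numbers?

Let us start from the drawing: `FC(F)(F)[C:7]([CH:9]=[CH2:8])=[CH2:1].N#Cc1cccc([CH:3]=[O:6])c1>>N#Cc1cccc([C@@H:3]2[CH2:8][CH:9]=[C:7](C(F)(F)F)[CH2:1][O:6]2)c1`. The trifluoromethyl group sits on C7, which also carries the methylene end C1 and is joined to C9. C9 in turn carries the other methylene end, C8. In the other molecule, C3 is the aldehyde carbon, double-bonded to O6, and it carries a benzene ring with a cyano group.

The step drawn here, read from left to right, is a hetero-Diels-Alder reaction of a diene with a heterodienophile.

Two bonds form, C8-C3 and C1-O6. C3-O6 drops to a single bond, and so do C8-C9 and C7-C1, while C9-C7 rises to a double bond. The transition state is endo, and its reacting atoms form a ring of six atoms.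

Now, what would one expect from these structures alone? The forecaster reasoned that the trifluoromethyl group would pull electron density from the diene. It reasoned that the cyano group would do the same to the aldehyde. The forecaster argued that both partners would then be electron poor. The forecaster judged that the strong carbon-oxygen double bond would be a further cost. The reaction should still run downhill with two pi bonds traded for two sigma bonds. The forecaster thought that losing a carbonyl pi bond would make the gain smaller than for an all-carbon ring closure.

For the energies that come now, unless something else is named, an energy here is an electronic energy at ωB97M-V/def2-TZVP on geometries from B3LYP-D3(BJ)/def2-SVP in the gas phase and a barrier is counted from the separated molecules. Counted this way, the calculation gives a 22.3 kcal/mol barrier at ωB97M-V/def2-TZVP//B3LYP-D3(BJ)/def2-SVP in the gas phase, in electronic energy, above the separated molecules. Concerning the height of the climb, the blind forecast of 30.0 kcal/mol for the barrier in electronic energy above the separated molecules at ωB97M-V/def2-TZVP//B3LYP-D3(BJ)/def2-SVP in the gas phase turned out 7.7 kcal/mol too high.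

Now the starting point of the count. Two partners offer two zeros: the separated molecules and the complex that they form. From the complex, the count comes to a 27.7 kcal/mol barrier at ωB97M-V/def2-TZVP//B3LYP-D3(BJ)/def2-SVP in the gas phase, in electronic energy, above the complex of the two partners. The saddle point is the same one in both counts. Counted from the complex of the two partners the barrier in electronic energy at B3LYP-D3(BJ)/def2-SVP in the gas phase is 7.2 kcal/mol higher than counted from the separated molecules. One caution: in a basis of this size each partner borrows the other's basis functions once the two are close, which lowers the complex and the transition state by a few kcal/mol against the separated molecules (basis-set superposition).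

Now hold the structures still and turn to the level of theory. Going through the levels, level after level on the same structures (the saddle point and the minima on both sides, from B3LYP-D3(BJ)/def2-SVP), the barrier in electronic energy above the separated molecules in the gas phase reads 16.4 kcal/mol at B3LYP-D3(BJ)/def2-SVP, 20.8 kcal/mol at B3LYP-D3(BJ)/def2-TZVP, 23.8 kcal/mol at ωB97X-D/def2-TZVP and 22.3 kcal/mol at ωB97M-V/def2-TZVP. Keeping the functional, in electronic energy in the gas phase, the change from B3LYP-D3(BJ)/def2-SVP to B3LYP-D3(BJ)/def2-TZVP//B3LYP-D3(BJ)/def2-SVP raises the barrier, counted from the separated molecules, by 4.4 kcal/mol. Changing the functional as well, in electronic energy in the gas phase, the change from B3LYP-D3(BJ)/def2-SVP to ωB97X-D/def2-TZVP//B3LYP-D3(BJ)/def2-SVP raises the barrier, counted from the separated molecules, by 7.4 kcal/mol.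

That leaves the place where the step leads. The step ends with a -17.5 kcal/mol reaction energy at ωB97M-V/def2-TZVP//B3LYP-D3(BJ)/def2-SVP in the gas phase, in electronic energy, between the minima at the two ends of the path. The geometry's own level gives a -14.8 kcal/mol reaction energy at B3LYP-D3(BJ)/def2-SVP in the gas phase, in electronic energy, between the minima at the two ends of the path. The balance comes to a -27.6 kcal/mol reaction energy at ωB97M-V/def2-TZVP//B3LYP-D3(BJ)/def2-SVP in the gas phase, in electronic energy, between the separate, relaxed molecules of the two sides. The blind forecast of -20.0 kcal/mol for the reaction energy in electronic energy between the separate, relaxed molecules of the two sides at ωB97M-V/def2-TZVP//B3LYP-D3(BJ)/def2-SVP in the gas phase turned out 7.6 kcal/mol too high.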